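In `[H]/N=[C:8]1/[C:6](=O)NN[C:3]1=[CH2:4]>>[H]/N=[C:8]1\[CH2:4][C:3]12NN[C:6]2=O`, the bonds C6-C3 and C8-C4 have to be made and C6-C8 has to be broken. Two carbon-carbon bonds form, a carbon-carbon bond breaks and a carbon-carbon double bond becomes a single bond: this step and the other members of its class, steps that start from one molecule, taken from a public data set and computed anew, share this pattern of bonds. The sorting looks at the changing bonds and at which of them share an atom, at nothing beyond in the molecule; the members hold up to 10 non-hydrogen atoms. The reactant is a five-membered ring of three carbon atoms, C3, C8 and C6, and two adjacent nitrogen atoms, each of which carries one hydrogen. C3 is joined to one ring nitrogen and carries C4, a terminal methylene group, through an exocyclic double bond. C8, the ring neighbour of C3, carries an imine group whose nitrogen bears one hydrogen. C6 is joined to the other ring nitrogen and carries a carbonyl oxygen. C3-C4 drops to a single bond. At the saddle point the reacting atoms C3, C4, C8 and C6 form a ring of four atoms. The product is a spiro compound with C3 as the shared atom of two new rings: a three-membered ring of C3, C4 and C8, and a four-membered ring of C3, C6 and the two nitrogen atoms. C3 now bears four ring bonds, C4 is a ring methylene between C3 and C8, C8 bears the imine group on the three-membered ring, and C6 bears the carbonyl oxygen on the four-membered ring. In this class one molecule passes through the saddle point; level, geometries and harmonic frequencies: B3LYP-D3(BJ)/def2-SVP, gas phase; both barriers count from the minimum at the reactant end of the path. The zero-point energy is the vibrational energy left at absolute zero; the saddle point's share less the starting point's is added to the electronic barrier. This step's barrier goes from 96.8 kcal/mol in electronic energy to 92.4 kcal/mol with zero-point energy: by -4.4 kcal/mol. 257 steps counted for the class: a median correction of -2.0 kcal/mol, four in five between -3.1 kcal/mol and -1.3 kcal/mol; this step's correction lies under that range. A margin of 1.1 kcal/mol around the electronic barrier less 2.0 kcal/mol took in at least four in five of these steps: keep it for a further step. The rule's answer for this step is 94.8 kcal/mol, the calculated barrier 92.4 kcal/mol; they part by 2.4 kcal/mol: outside the margin.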